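`O(C)c1cc(C[CH2:5][c:11]2[n:2]([c:7]([nH]n2)=[O:6])-[c:4]2[cH:1]ccc[c:10]2[O:8][CH3:3])ccc1`

A five-membered ring of carbon and nitrogen atoms is bonded through N2 to C4 of a benzene ring, and another benzene ring hangs on the chain at C11: `O(C)c1cc(C[CH2:5][c:11]2[n:2]([c:7]([nH]n2)=[O:6])-[c:4]2[cH:1]ccc[c:10]2[O:8][CH3:3])ccc1` The moving part is the N2-C4 bond that joins the rings. How hard is it to carry these rings past each other about N2-C4? The origin of the energies and structures is OrbMol v2, a neural network potential. Read the drawing before any energy. What happens here is a turn around the bond that joins two aromatic rings, through the flat form. Of the four atoms beside the axis, C7 bears a carbonyl oxygen, C11 bears a methylene carbon, C1 bears a hydrogen and C10 bears a methoxy group. At the top of the barrier C11 faces C1 and C7 faces C10. A second flat form, C11 beside C10, was left out.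

The forecaster, working blind from the drawing, saw bulk on both flanks of N2 and only one real ortho group on the benzene ring, and judged that the rings began far from coplanar, though short of a right angle, with the open side at C1 allowing some relief. Conjugation across an amide-like nitrogen seemed to offer little reward for lying flat. In the flat form named here, the forecaster pictured O6 pressed against O8, lone pair against lone pair, a contact judged especially costly with nothing around to screen it. The methylene on C11 was expected to run into H1 at the same moment, while the methyl C3 stayed in the benzene plane, pointing away from the junction and taking no direct part. Against all this, the wide exterior angles of the five-membered ring splayed O6 and the chain outward, and the angles at N2 and C4 could open while the rings bent. The forecast therefore settled on a moderate barrier, well below that of a locked axis with ortho groups on every flank.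

Gas-phase electronic energy is meant, measured from the starting minimum, except where stated. The computation returns a barrier of 22.3 kcal/mol in electronic energy, and beside it stands 23.7 kcal/mol as the free energy of activation at 298 K (low modes after Grimme). One initial conformer underlies the barrier. The guess for the barrier in electronic energy, 13.5 kcal/mol, turned out 8.8 kcal/mol too low. The end lies at 0.3 kcal/mol in electronic energy against the start, which counts as level. The free energy of the step at 298 K comes to 0.2 kcal/mol. Now follow the geometry along the path. The angle between the two ring planes goes from about 60° in the starting form to 2° at the top of the barrier and to about 60° in the final form. For the twist at the start the forecast was 73°, about 13° too wide. The torsion C11-N2-C4-C10 measures 180° at the top of the barrier. Two contacts mark the passage. Where C11 passes C1, the nearest approach is H5···H1 at 1.79 Å. At the top of the barrier, where C7 meets C10, O6···O8 is down to 2.49 Å. In the starting form the angle N2-C4-C10 is 119°, at the top of the barrier 125°, in the final form 120°. In the starting form N2-C4 is 1.42 Å, at the top of the barrier 1.44 Å, in the final form 1.42 Å. A turn about C10-O8 comes with the motion. The potential mimics ωB97M-V in def2-TZVPD.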